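The reactant `[H]/N=[CH:8]/[N:7](N)[N:6]=[C:3]=C` carries its reacting atoms in a short chain. N7 bears three substituents: an amino group, the carbon C8 of a formimidoyl group, and N6. N6 is in turn doubly bonded to C3, and C3 is doubly bonded to a terminal methylene carbon, so C3 is the central atom of a cumulated unit. C8 carries one hydrogen and a double bond to an imine nitrogen that holds a hydrogen of its own. In the product `[H]/N=[CH:8]/[C:3](=C)/[N:6]=[N:7]/N` the formimidoyl group sits on C3, which keeps its methylene partner.

Setting the two drawings side by side gives the list of changes. C8-N7 breaks. C3-C8 forms. C3-N6 drops to a single bond, and N6-N7 rises to a double bond. The four atoms C8, N7, N6 and C3 make up the ring of the transition state, a ring of four atoms.

From the structures alone, the forecaster reasoned that a shift of a carbon group within a four-membered ring should be costly. It thought that C3 would take up an incoming carbon readily. It reasoned that the imine nitrogen on C8 could support positive charge there as the bond to N7 stretched, and that N7 could accept negative charge. The forecaster pictured a transition state with charge separation between the migrating group and the nitrogen chain, and it expected this to ease the barrier while leaving it high. The forecaster argued that the charge separation would be driven by loss of C8-N7, so that this bond should be stretched substantially. The new C3-C8 bond was expected to be long and only partly made, and the breaking bond was expected to be further along than the forming one.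

What does the geometry of the saddle point show? The calculation gives C8-N7 at 1.53 Å and C3-C8 at 1.88 Å at the transition state. On the breaking bond: the forecast of 1.95 Å for C8-N7 is 0.42 Å longer than the calculated value. On the forming bond: the forecast of 2.05 Å for C3-C8 is 0.17 Å longer than the calculated value.

Lengths are one description of the ring and bond orders are another; by bond order is meant the Wiberg bond order in the IAO basis, by charge the IAO charge, at B3LYP-D3(BJ)/def2-SVP on the data set's geometries. For the two bonds of the migrating carbon the calculation gives a C8-N7 bond order of 0.81 at the transition state and a C3-C8 bond order of 0.52. Expressed as shares of the change between reactant and product, C8-N7 has made 29% of its change in bond order, and C3-C8 has made 50% of its change in bond order. On the comparison of the two: the blind forecast that C8-N7 would be further along than C3-C8 at the transition state has the numbers leaning against it: they put C3-C8 ahead, though not by enough on every measure for a firm call. The two bonds of the nitrogen chain show a C3-N6 bond order of 1.33 at the transition state and an N6-N7 bond order of 1.43. The question of charge separation calls for the charges, and the calculation gives 0.05 e on C8, 0.02 e on C3 and 0.17 e on N7. The forecaster's guess of negative charge on N7 did not hold: N7 is positive, and more so than C8. For the position of the whole structure between the two sides, on average the two forming and breaking bonds stand at 39% of their change in bond order, and the saddle point is early.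

There remains the question of how high the saddle point stands. As a convention for what comes next, energies are given in electronic energy at B3LYP-D3/TZVP in the gas phase, unless something else is named, and a barrier is counted from the reactant as the data set optimised it on its own. The RGD1 data set gives the energies, at B3LYP-D3/TZVP; ours, on the set's geometries, are the bond orders and charges, at B3LYP-D3(BJ)/def2-SVP; the set assigned the saddle point to this reaction with a trained classifier, and it reports no path followed from it at a DFT level. The data set lists this step in the opposite direction: the side told here as the reactant is the one that it lists as the product, and the barrier told here is counted from the data set's own energies of the saddle point and of that side.

For the shift of the formimidoyl group the calculation gives a 53.9 kcal/mol barrier in electronic energy at B3LYP-D3/TZVP in the gas phase (above the reactant as the data set optimised it on its own). On this height: the blind forecast of 38.0 kcal/mol for the barrier in electronic energy at B3LYP-D3/TZVP in the gas phase (above the reactant as the data set optimised it on its own) lies 15.9 kcal/mol under the calculated value. The comparison of the two sides is given by the calculation as a reaction energy in electronic energy at B3LYP-D3/TZVP in the gas phase (between the molecules of the two sides, each as the data set optimised it on its own) that comes to -17.5 kcal/mol. For the back reaction the calculation gives a reverse barrier in electronic energy at B3LYP-D3/TZVP in the gas phase (above the product as the data set optimised it on its own) that comes to 71.4 kcal/mol.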